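Which bonds change in the reaction `[BH3-:3][NH3+:1].C/[N:6]=[CH:7]/c1ccoc1>>[BH2:3][NH2:1].C[NH:6][CH2:7]c1ccoc1`, and how high is its barrier?

On the left of the arrow, N1 carries three hydrogens, H1 among them, and a formal positive charge. B3 carries three hydrogens, H3 among them, and a formal negative charge. N1 and B3 are bonded to each other, and this molecule has no other heavy atoms. In the second molecule, N6 bears a methyl group and is double-bonded to C7. C7 bears one hydrogen and a furan ring. The furan ring has five atoms, one of them oxygen, and its point of attachment is a carbon with no bond to that oxygen.

As drawn, from left to right, this step is a transfer of two hydrogens from an amine borane to an imine.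

The two hydrogens in question are H1, on the nitrogen of the amine borane, and H3, on its boron. Two bonds break: H1-N1 and B3-H3. Two bonds form: H1-N6 and H3-C7. C7-N6 drops to a single bond. B3-N1 is drawn as a single bond on both sides of the arrow. The methyl group and the furan ring keep all their drawn bonds, and so do the two remaining hydrogens on B3 and the two remaining hydrogens on N1. The imine has become a secondary amine: N6 now bears the methyl group, the former H1 and C7, and C7 now bears the former H3, its original hydrogen and the furan ring. The other product has two hydrogens on B3 and two on N1, and its drawing carries no formal charges.

B3LYP-D3(BJ)/def2-SVP, gas phase, for energies, geometries and harmonic frequencies alike; in this class two molecules meet at the saddle point, and both barriers count from the separated molecules. Vibrations keep half a quantum each even at absolute zero: the zero-point energy; its change on the way to the saddle point goes into the barrier. A correction of -1.9 kcal/mol leads from 7.0 kcal/mol in electronic energy to 5.1 kcal/mol with zero-point energy. 49 reactions of the class are counted: their median correction is -1.3 kcal/mol, and four of five run from -1.9 kcal/mol to -0.8 kcal/mol. Among these reactions a correction of -1.3 kcal/mol brought the electronic barrier to the one with zero-point energy, within a margin of 0.6 kcal/mol, in at least four cases in five. What the median correction gives here, 5.7 kcal/mol, misses the computed 5.1 kcal/mol by 0.6 kcal/mol: inside the margin. B3LYP-D3(BJ)/def2-SVP puts this step's electronic barrier too low: on the same geometries ωB97M-V/def2-TZVP gives 14.0 kcal/mol.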